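`Fc1ccccc1[C:6]#[N+:7][S-:1].CC(C)(C)[C:9]#[CH:3]>>CC(C)(C)[c:9]1[c:6](-c2ccccc2F)[n:7][s:1][cH:3]1`

`C[C:6]#[N+:7][S-:1].CC(C)(C)[C:9]#[CH:3]>>CC(C)(C)[c:9]1[c:6](C)[n:7][s:1][cH:3]1`

The two reactions drawn here belong to one class: read from left to right, each is a 1,3-dipolar cycloaddition of a nitrile sulfide to an alkyne.

Same in the 2-fluorophenyl member and the methyl member: the alkyne, a terminal one with a tert-butyl group on C9 and a hydrogen on C3, and the reacting chain of the nitrile sulfide, with C6, N7 and S1 in a row. C6 is triple-bonded to N7, which is bonded to S1. N7 carries the formal positive charge and S1 the formal negative one.

Two bonds form in each reaction: C6-C9 and S1-C3. The two ends of the chain end up joined to the two alkyne carbons. No bond breaks as drawn. C6-N7 and C9-C3 are each drawn triple in the reactants and stay in place as ring bonds of the product.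

The one changed group sits directly on C6, a reacting atom and one end of the new C6-C9 bond. In the 2-fluorophenyl member it is a benzene ring attached through one carbon, with fluorine on the ring carbon next to that point of attachment. In the methyl member it is a methyl group.

Each product is an isothiazole, a five-membered ring made of S1, N7, C6, C9 and C3. In that ring, C3 keeps its hydrogen, C9 its tert-butyl group and C6 the varied group.

A barrier means, for both members, the height above the separated molecules; both media use one set of geometries, optimised in the gas phase; electronic energy and the level B3LYP-D3(BJ)/def2-SVP apply to every barrier here; a gap is called only where it is larger than 1.0 kcal/mol.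

In the gas phase one finds a barrier of 11.7 kcal/mol for the 2-fluorophenyl member and of 12.2 kcal/mol for the methyl member; the gap, 0.5 kcal/mol, is too close to call.

In a conductor-like polarizable continuum model of toluene, the 2-fluorophenyl member has a barrier of 13.0 kcal/mol and the methyl member one of 14.2 kcal/mol: the 2-fluorophenyl member has the lower barrier, by 1.2 kcal/mol.

Going from the gas phase to the conductor-like model of toluene, the barrier of the 2-fluorophenyl member moves by +1.3 kcal/mol, that of the methyl member by +2.0 kcal/mol; the gap, the methyl member's barrier less the 2-fluorophenyl member's, goes from +0.5 kcal/mol to +1.2 kcal/mol: a move of 0.7 kcal/mol.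

For the 312 pairs counted in this class, which 247 reactions make up, a barrier's move has a median size of 1.2 kcal/mol, a gap's move one of 0.1 kcal/mol, and eight of ten gaps move by no more than 0.3 kcal/mol; among the 99 pairs with a called gap in the gas phase the order is the same in the conductor-like model of toluene for 91, the other way round for none and too close to call for 8; the count takes in this pair too.

As for a further pair of this class, carry the gap over from the gas phase to the conductor-like model of toluene unchanged and allow 0.3 kcal/mol, which covers eight cases of ten; a single barrier is another matter: its median move, 1.2 kcal/mol, is at least twice the gap's, 0.1 kcal/mol; the 0.3 kcal/mol comes from the spread of the gaps' moves and says nothing of the error of the continuum model.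

This pair's own move of the gap, 0.7 kcal/mol, lies beyond the 0.3 kcal/mol that covers eight cases of ten; too close to call in the gas phase, the pair's order is called in the conductor-like model of toluene: the 2-fluorophenyl member has the lower barrier.

How often such an estimate holds was counted on some computed cases of the class; for further cases it may hold less often.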